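The forecaster thought of this step as an acyl migration from carbon to nitrogen within one molecule. My own reading of the drawings, for later: the reactant is `[H]/[N:7]=[C:6](\C(C)C)[CH2:2][C:9](N)=O` and the product is `CC(C)[C:6]([NH:7][C:9](N)=O)=[CH2:2]`. Between the two pictures C9-N7 forms and C2-C9 breaks. C2-C6 rises to a double bond, and C6-N7 drops to a single bond. The four atoms N7, C6, C2 and C9 make up the ring of reacting atoms at the saddle point.

Now the forecast itself, kept brief. The forecaster reasoned that a four-membered arrangement would leave both the old and the new bond at C9 poorly aligned with the developing pi system. It thought that the carbonyl oxygen could take up some charge, and that this should make the shift cheaper than a pure hydrocarbon one. The isopropyl group on C6 was expected to be a spectator. From these points the forecaster concluded that the barrier would be high but surmountable. The forecaster judged that the product should lie somewhat below the reactant, and it reasoned that the transition state should therefore be balanced, neither reactant-like nor product-like. For the geometry it expected C2-C9 to be clearly stretched, and it expected C9-N7 to be still somewhat longer than a finished amide bond.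

Next, what the calculation gives, geometry before energy. The saddle point has C9-N7 at 1.60 Å and C2-C9 at 1.98 Å at the transition state. A note on terms: by bond order is meant the Wiberg bond order in the IAO basis, by charge the IAO charge, at B3LYP-D3(BJ)/def2-SVP on the data set's geometries. The calculation gives a bond order of 0.70 for C9-N7 at the transition state and a bond order of 0.51 for C2-C9. The two bonds of the three-atom backbone come out with a bond order of 1.16 for C2-C6 and a bond order of 1.63 for C6-N7. On how far each of the two main bonds has come: C9-N7 has made 66% of its change in bond order, and C2-C9 has made 47% of its change in bond order. In the same picture, at the transition state, C2-C9 is less advanced than C9-N7. As an overall figure, on average the two forming and breaking bonds stand at 56% of their change in bond order at the transition state, and the calculation gives a synchronicity of 0.83 at the transition state. The charges show C9 with a charge of 0.48 e at the transition state and C2 with a charge of -0.49 e.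

How high is the barrier? The convention for the energies: barriers are counted from the reactant as the data set optimised it on its own; unless something else is named they are given in electronic energy, in the gas phase, at B3LYP-D3/TZVP. The energies are the RGD1 data set's own, at B3LYP-D3/TZVP; the set assigned the saddle point to this reaction with a trained classifier and reports no path followed from it at a DFT level; bond orders and charges are ours, at B3LYP-D3(BJ)/def2-SVP on the data set's geometries. For the forward direction the calculation gives a barrier of 61.1 kcal/mol in electronic energy at B3LYP-D3/TZVP in the gas phase (above the reactant as the data set optimised it on its own). For the two sides it gives a reaction energy of 2.7 kcal/mol in electronic energy at B3LYP-D3/TZVP in the gas phase (between the molecules of the two sides, each as the data set optimised it on its own). For the way back it gives a reverse barrier of 58.5 kcal/mol in electronic energy at B3LYP-D3/TZVP in the gas phase (above the product as the data set optimised it on its own).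

Now the verdicts, item by item. On the energy: the blind forecast of 38.0 kcal/mol for the barrier in electronic energy at B3LYP-D3/TZVP in the gas phase (above the reactant as the data set optimised it on its own) came out 23.1 kcal/mol too low. On the forming bond: the blind forecast of 1.95 Å for C9-N7 at the transition state came out 0.35 Å too long. On the breaking bond: the forecast of 2.05 Å for C2-C9 came out 0.07 Å too long, which counts as a hit. On the look of the saddle point: the blind forecast that the transition state would be central holds: the transition state is central.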